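Two bonds have to be made in `[CH2:9]=[N+:4]=[N-:2].C[C:6]#[C:7]CO>>C[C:6]1=[C:7](CO)[N:2]=[N:4][CH2:9]1`: C9-C6 and N2-C7. C9 is the methylene end of the diazo compound `[CH2:9]=[N+:4]=[N-:2]` and N2 its terminal nitrogen, with N4 between them; C6 and C7 are the two alkyne carbons of `C[C:6]#[C:7]CO`, C6 bearing the methyl group and C7 the hydroxymethyl group. No bond is drawn as breaking outright. C9-N4 drops to a single bond, and C6-C7, drawn triple on the left, stands double on the right. The two new bonds close a five-membered ring in the product `C[C:6]1=[C:7](CO)[N:2]=[N:4][CH2:9]1`, made up of C6, C7, N2, N4 and C9. The step drawn here, read from left to right, is a 1,3-dipolar cycloaddition of a diazo compound to an alkyne.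

The path between these two sides runs through a saddle point at which the reacting atoms form a ring of five atoms. That saddle point and the minima on both sides were optimised at B3LYP-D3(BJ)/def2-SVP; every other level in this discussion is a single point on those geometries. How high does the barrier stand at the level of the geometry itself? What do the other levels give for this same saddle point, how large is the shift in each case, and what reaction energy belongs to each level? A judgement on which level is right lies outside what these calculations can show; the account stays with the numbers for this one case.

Energies are given in electronic energy at B3LYP-D3(BJ)/def2-SVP in the gas phase and a barrier is counted from the separated molecules, unless something else is named. The calculation gives a barrier of 13.6 kcal/mol in electronic energy above the separated molecules at B3LYP-D3(BJ)/def2-SVP in the gas phase. For the change from the two reactants to the ring, it arrives at a -55.4 kcal/mol reaction energy in electronic energy between the separate, relaxed molecules of the two sides at B3LYP-D3(BJ)/def2-SVP in the gas phase.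

Single points at M06-2X/def2-TZVP are the first of the other two levels to ask about. On the same structures, the saddle point comes out with a barrier of 19.2 kcal/mol in electronic energy above the separated molecules at M06-2X/def2-TZVP//B3LYP-D3(BJ)/def2-SVP in the gas phase. The two sides of the step are separated by a -52.5 kcal/mol reaction energy in electronic energy between the separate, relaxed molecules of the two sides at M06-2X/def2-TZVP//B3LYP-D3(BJ)/def2-SVP in the gas phase. In electronic energy in the gas phase, the change from B3LYP-D3(BJ)/def2-SVP to M06-2X/def2-TZVP//B3LYP-D3(BJ)/def2-SVP raises the barrier, counted from the separated molecules, by 5.6 kcal/mol.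

That leaves PBE0-D3(BJ)/def2-TZVP. Its single points on those structures return a barrier of 15.2 kcal/mol in electronic energy above the separated molecules at PBE0-D3(BJ)/def2-TZVP//B3LYP-D3(BJ)/def2-SVP in the gas phase. For the two sides of the step they return a -60.5 kcal/mol reaction energy in electronic energy between the separate, relaxed molecules of the two sides at PBE0-D3(BJ)/def2-TZVP//B3LYP-D3(BJ)/def2-SVP in the gas phase. In electronic energy in the gas phase, the change from B3LYP-D3(BJ)/def2-SVP to PBE0-D3(BJ)/def2-TZVP//B3LYP-D3(BJ)/def2-SVP raises the barrier, counted from the separated molecules, by 1.6 kcal/mol.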